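In `C1CC1N=[C:4]=[N:2]C1CC1.[O:8]=[CH:5][OH:9]>>C1CC1/N=[C:4](/[NH:2]C1CC1)[O:8][CH:5]=[O:9]`, a cyclopropyl group sits on N2 and another on the other nitrogen bonded to C4, while C5 bears a single hydrogen.

As drawn, from left to right, this step is an addition of a carboxylic acid to a carbodiimide over a ring of six, giving the O-acylisourea.

The left side holds two molecules. The first, `[C:4](=NC1CC1)=[N:2]C1CC1`, is the carbodiimide, with C4 as its central carbon, drawn with a double bond to N2 and a double bond to the other nitrogen. The second, `[O:8]=[CH:5][OH:9]`, is formic acid, in which O8 is the carbonyl oxygen, drawn double to C5, and O9 is the hydroxyl oxygen, holding H9. The right side holds one molecule, `O=CO/C(=N\C1CC1)NC1CC1`.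

Two bonds are new on the product side. N2-H9 places the acid's hydrogen on the nitrogen, and C4-O8 joins the acid's carbonyl oxygen to the central carbon of the carbodiimide. One bond is gone: O9-H9 breaks, leaving O9 without its hydrogen. As drawn, N2-C4 drops to a single bond. Within the acid's part, O8-C5 drops to a single bond and C5-O9 rises to a double bond, and the two oxygens exchange their drawn roles. O8 now links C4 to a formyl group, whose carbonyl oxygen is O9. N2 is now the isourea's NH nitrogen, bearing the former H9.

The level is B3LYP-D3(BJ)/def2-SVP in the gas phase, for geometries and harmonic frequencies too; throughout this class two molecules become one; for both reaction energies the reactant side's energy is taken off the product side's: a difference between the separate, relaxed molecules of the two sides; 298.15 K, every species an ideal gas at 1 atm; the entropy term means minus the temperature times the entropy of the product side less that of the reactant side, so lost entropy shows as a plus.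

This step's reaction energy: -20.3 kcal/mol in electronic energy, -5.4 kcal/mol in free energy; the correction is +14.9 kcal/mol.

By itself the entropy term is +12.8 kcal/mol: of two molecules' translation and rotation only one molecule's is left in the product; the remaining +2.1 kcal/mol of the correction comes from zero-point energy and thermal enthalpy.

Class aside, over 30,148 computed steps in which two molecules become one, none larger than 28 non-hydrogen atoms, the correction has a median of +18.1 kcal/mol, and four in five lie between +16.0 kcal/mol and +19.8 kcal/mol; where no class is known, the rule by the count of molecules serves: add 18.1 kcal/mol to the electronic reaction energy and keep a margin of 2.1 kcal/mol. That margin comes from the classes counted, most of them cycloadditions, and does not hold for every class: many steps that join two molecules add only about 15 kcal/mol.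

The 71 steps counted for this class have their median correction at +15.3 kcal/mol, and four in five of the corrections lie between +14.6 kcal/mol and +16.4 kcal/mol; this step's own correction lies inside that range.

To estimate the reaction energy in free energy of a further step of this class, add 15.3 kcal/mol to its electronic reaction energy and allow a margin of 1.1 kcal/mol, and at least four in five of the counted corrections lie that near the median; it is the correction's spread that the margin measures: how accurate the reaction energy is at this level is another matter.

On this step, by the count of molecules alone, -20.3 kcal/mol plus 18.1 kcal/mol gives -2.2 kcal/mol, which lies 3.2 kcal/mol from the computed -5.4 kcal/mol: outside the count's margin of 2.1 kcal/mol.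

By the class's median, -20.3 kcal/mol plus 15.3 kcal/mol, the estimate for this step is -5.0 kcal/mol: a gap of 0.4 kcal/mol to the computed -5.4 kcal/mol, inside the class's margin of 1.1 kcal/mol; of the two the class's rule lands nearer.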